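`F/[C:8]([CH:1]=[CH2:4])=[CH:11]/[CH:3]=[CH:7]\[CH3:2]>>F[C:8](=[CH:1]/[CH3:4])/[CH:11]=[CH:3]\[CH:7]=[CH2:2]`

`Oc1ccc(/[C:8]([CH:1]=[CH2:4])=[CH:11]/[CH:3]=[CH:7]\[CH3:2])cc1>>Oc1ccc([C:8](=[CH:1]/[CH3:4])/[CH:11]=[CH:3]\[CH:7]=[CH2:2])cc1`

The two reactions drawn here belong to one class: read from left to right, each is a [1,7]-sigmatropic hydrogen shift.

Same in both reactions: an open chain of seven carbons, running C2, C7, C3, C11, C8, C1, C4, with three conjugated double bonds. Note the numbering isn't in chain order. C2 is the methyl carbon at one end and carries H2; C4 is the methylene end at the other. The H2-C2 bond breaks and the H2-C4 bond forms. Along the chain, C2-C7, C3-C11 and C8-C1 each rise to a double bond, and C7-C3, C11-C8 and C1-C4 each drop to a single bond.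

The one change is the group on C8. In the fluoro member it is a fluorine atom. In the 4-hydroxyphenyl member it is a benzene ring bonded to C8 through one ring carbon, with a hydroxyl group para to that carbon. Position: C8 is neither of the two carbons that exchange H2, and it is bonded to neither. It sits two bonds from C4, with C1 in between, and four bonds from C2.

Each product is a triene on the same seven carbons, with the methyl end at C4, the methylene end at C2, and the group on C8.

The barriers are told in electronic energy, in the gas phase; the zero of both barriers is the reactant at its lowest located minimum; no lower barrier is named where the two lie within 1.0 kcal/mol; the energies at both levels rest on the geometries optimised at B3LYP-D3(BJ)/def2-SVP.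

At B3LYP-D3(BJ)/def2-SVP the calculation gives 23.3 kcal/mol for the fluoro member and 21.8 kcal/mol for the 4-hydroxyphenyl member; between the two lies a gap of 1.5 kcal/mol, the 4-hydroxyphenyl member being the lower.

At ωB97M-V/def2-TZVP one finds a barrier of 28.9 kcal/mol for the fluoro member and of 27.8 kcal/mol for the 4-hydroxyphenyl member: the 4-hydroxyphenyl member has the lower one, by 1.1 kcal/mol.

With the change of level the fluoro member's barrier moves by +5.6 kcal/mol and the 4-hydroxyphenyl member's by +6.0 kcal/mol; with its sign, as the 4-hydroxyphenyl member's barrier less the fluoro member's, the gap reads -1.5 kcal/mol and then -1.1 kcal/mol: a move of 0.4 kcal/mol.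

Over 164 counted pairs, made of 66 reactions of this class, a single barrier moves by a median of 6.2 kcal/mol, the gap of a pair by a median of 0.5 kcal/mol, signs left aside; eight of ten gaps keep within 0.8 kcal/mol; 102 of the pairs have a gap that is called at B3LYP-D3(BJ)/def2-SVP: at ωB97M-V/def2-TZVP the order is kept in 79 of these, turned round in none and too close to call in 23; the count holds this pair too.

For a further pair of this class, what the gap is at B3LYP-D3(BJ)/def2-SVP serves as the estimate at ωB97M-V/def2-TZVP, and 0.8 kcal/mol is what eight of ten keep within; a single barrier is another matter: its median move, 6.2 kcal/mol, is at least twice the gap's, 0.5 kcal/mol; these numbers leave aside how near either level comes to the truth.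

For this pair the gap's move is 0.4 kcal/mol: within the 0.8 kcal/mol of eight in ten; the pair's order holds: the 4-hydroxyphenyl member has the lower barrier at B3LYP-D3(BJ)/def2-SVP and at ωB97M-V/def2-TZVP.

How often such an estimate holds was counted on some computed cases of the class; for further cases it may hold less often.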